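In `N#C[C@@H:7]1[C:1](=O)[CH:8]=[C:4]1c1ccccc1` a cyano group and a hydrogen sit on C7, a phenyl group sits on C4, a hydrogen sits on C8, and C1 carries the carbonyl oxygen. The carbons C1, C7, C4 and C8 make up a four-membered ring with a double bond between C8 and C4, and C7 is drawn as a stereocentre. The open-chain molecule on the other side is `N#C/C=C(/C=C=O)c1ccccc1`. With labels on the reacting atoms, the reaction is `N#C[C@@H:7]1[C:1](=O)[CH:8]=[C:4]1c1ccccc1>>N#C/[CH:7]=[C:4](\c1ccccc1)[CH:8]=[C:1]=O`. The step drawn here, read from left to right, is an electrocyclic ring opening of a cyclobutenone to a vinylketene.

The ring bond C1-C7 breaks, and no pair of atoms is newly joined by a bond. C4-C7 rises to a double bond, and the drawing places the cyano group on C7 on the same side of that bond as the phenyl group on C4. C7 is then a doubly bonded carbon with one hydrogen and is a stereocentre no longer. C8-C4 drops to a single bond. C1-C8 rises to a double bond, which leaves C1 with two double bonds, one to C8 and one to the oxygen: that end of the chain is the ketene. The product's backbone runs C7, C4, C8, C1, oxygen, with the phenyl group as a branch on C4.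

A reaction energy is the difference between the minima at the two ends of the path; all energies are electronic energies in the gas phase; one set of geometries, optimised at B3LYP-D3(BJ)/def2-SVP, serves both levels. This step's reaction energy reads -3.4 kcal/mol at B3LYP-D3(BJ)/def2-SVP and -1.5 kcal/mol at ωB97M-V/def2-TZVP; the shift is +1.9 kcal/mol. Within the class, over 127 counted steps, shifts run from +1.9 kcal/mol to +5.0 kcal/mol in eight cases of ten, with a median of +3.3 kcal/mol; this step is among those counted and lies at the lower end of that span. Given a further step of the class, add 3.3 kcal/mol to its reaction energy at B3LYP-D3(BJ)/def2-SVP to estimate the one at ωB97M-V/def2-TZVP, allowing 1.7 kcal/mol, that span's farthest reach from its median; such a margin covers the move from one level to the other and says nothing of the error left at the second. For this step the rule yields -3.4 kcal/mol plus 3.3 kcal/mol, that is -0.1 kcal/mol; at ωB97M-V/def2-TZVP the calculation gives -1.5 kcal/mol, 1.4 kcal/mol away, inside the margin.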